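The same skeleton stands on both sides of this step, with every bond kept and both rings whole: `c12[c:3]([c:7]([cH:2]cc1C(C)(C)CCC2)-[c:9]1[o:8]cc([c:5]1[CH2:1]O)C)O[CH2:4]C`. A furan carries a methyl group and a hydroxymethyl group, and its C9 is bonded to C7 of a benzene ring. That benzene ring holds an ethoxy group at C3 and is fused to a saturated carbocycle, which ends in a carbon with paired methyl groups. OrbMol v2 (a neural network potential) supplied the energies and coordinates. The part that moves is the link between the furan and the benzene ring. The motion is the passage of two joined aromatic rings through a common plane. Look first at what flanks that link. Around C7-C9, C2 bears a hydrogen, C3 bears an ether oxygen, O8 is bare and C5 bears a methylene carbon. The ethoxy methylene holds H4, the hydroxymethyl carbon holds H1, and H2 sits on C2. Which atoms meet as the rings go through? How far out of line do the rings stand at each point? What does the passage cost, and what does it cost to return? In the flat form C3 lines up with O8, and C2 with C5. The twist about C7-C9 is about 55° in the form it leaves, 2° in the transition state and about 45° in the form it reaches. Now for the contacts at the passing pairs. Where C3 passes O8, H4···O8 closes to 2.42 Å in the transition state. Where C2 passes C5, H2···H1 closes to 2.06 Å in the transition structure. The torsion C3-C7-C9-C5 measures -178° in the transition state. The angle C3-C7-C9 reads 124° in the transition state, against 122° in the form it leaves and 124° in the form it reaches. C7-C9 is 1.47 Å at all three points. The energies come next. Gas-phase electronic energy is meant, counted from the first minimum. The turn costs a 3.5 kcal/mol barrier. The path was traced from a single initial conformer. Counted from the start, the final form is 1.3 kcal/mol higher. The final form then faces a return barrier of 2.2 kcal/mol. The potential approximates ωB97M-V in def2-TZVPD. This note follows a single path through the turn. A second flat form, C3 beside C5, was left out.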